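`C[C:4](C)=[S+:8][O-:6].CC(=O)N(C)C[C:9]#[CH:2]>>CC(=O)N(C)C[C:9]1=[CH:2][O:6][S:8][C:4]1(C)C`

`C[C:4](C)=[S+:8][O-:6].CC(C)(C)C[C:9]#[CH:2]>>CC(C)(C)C[C:9]1=[CH:2][O:6][S:8][C:4]1(C)C`

As drawn, from left to right, either reaction is a 1,3-dipolar cycloaddition of a sulfine (a thiocarbonyl oxide) to an alkyne.

The two structures differ in one group: the acetyl(methyl)amino member carries a nitrogen bearing one methyl and one acetyl group where the tert-butyl member carries a quaternary carbon bearing three methyl groups. That group stands on the methylene carbon of a terminal alkyne. This methylene is bonded to C9, the internal alkyne carbon, and C2 is the terminal carbon, which bears hydrogen. The group stands on no reacting atom: the methylene lies between it and C9, an atom that gains a bond. The partner in both members is the same sulfine, in which C4 carries two methyl groups and a double bond to S8, with S8 positively charged and O6 negatively charged. In both members two bonds form, C4-C9 and O6-C2. No bond breaks as drawn: C4-S8 drops to a single bond, C9-C2 drops to a double bond, and the formal charges on S8 and O6 disappear. Each product is a neutral five-membered ring of C4, S8, O6, C2 and C9, with two methyl groups on C4, hydrogen on C2, and on C9 the methylene with its group.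

No structure is optimised anew for either level: the geometries are those of B3LYP-D3(BJ)/def2-SVP; the zero of both barriers is the separated molecules; which barrier is the lower is said only for gaps over 1.0 kcal/mol; electronic energy and the gas phase hold for every barrier here. For the acetyl(methyl)amino member the barrier at B3LYP-D3(BJ)/def2-SVP is 12.1 kcal/mol, for the tert-butyl member it is 15.9 kcal/mol, a gap of 3.8 kcal/mol with the acetyl(methyl)amino member as the lower. At ωB97M-V/def2-TZVP the calculation gives 23.4 kcal/mol for the acetyl(methyl)amino member and 25.8 kcal/mol for the tert-butyl member; the gap is 2.4 kcal/mol, and the lower barrier is the acetyl(methyl)amino member's. The change from B3LYP-D3(BJ)/def2-SVP to ωB97M-V/def2-TZVP moves the acetyl(methyl)amino member's barrier by +11.3 kcal/mol and the tert-butyl member's by +9.9 kcal/mol; the gap, the tert-butyl member's barrier less the acetyl(methyl)amino member's, goes from +3.8 kcal/mol to +2.4 kcal/mol: a move of 1.4 kcal/mol. Taking the counted pairs of the class together, 562 pairs of 457 reactions, the sizes of the moves have these medians: 10.3 kcal/mol for a barrier, 0.5 kcal/mol for a gap; for eight of ten gaps the move is 1.1 kcal/mol or less; 276 of the pairs have a gap that is called at B3LYP-D3(BJ)/def2-SVP: at ωB97M-V/def2-TZVP the order is kept in 214 of these, turned round in none and too close to call in 62; this pair is one of those counted. If a further pair of this class is in question, carry the gap over from B3LYP-D3(BJ)/def2-SVP to ωB97M-V/def2-TZVP unchanged and allow 1.1 kcal/mol, which covers eight cases of ten; against a gap's 0.5 kcal/mol, a barrier's own median move is 10.3 kcal/mol: twice as much or more; these numbers are on the change of level alone, not on how true either level is. For this pair the gap's move is 1.4 kcal/mol: beyond the 1.1 kcal/mol of eight in ten; the acetyl(methyl)amino member has the lower barrier at B3LYP-D3(BJ)/def2-SVP and at ωB97M-V/def2-TZVP alike: the order holds.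

How often such an estimate holds was counted on some computed cases of the class; for further cases it may hold less often.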